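`FC(F)(F)Oc1ccc([C:3]#[N+:9][S-:1])cc1.N#C[C:2]#[C:5]C#N`

A benzene ring sits on C3 in `FC(F)(F)Oc1ccc([C:3]#[N+:9][S-:1])cc1`, and that ring carries a trifluoromethoxy group para to C3. On its other side C3 is joined to N9 by a triple bond. N9 bears the formal positive charge. S1 stands at the end of the chain, bonded to N9 alone, and bears the formal negative charge.

What does the partner bring? In `N#C[C:2]#[C:5]C#N` C2 and C5 are joined by a triple bond, and each of these two carbons carries one cyano group. As drawn the molecule is symmetric, and the labels alone tell C2 from C5.

Which atoms meet which? The product `N#C[c:2]1[c:3](-c2ccc(OC(F)(F)F)cc2)[n:9][s:1][c:5]1C#N` holds a five-membered ring of three carbons, one nitrogen and one sulfur. Going round that ring from sulfur, the atoms are S1, N9, C3, C2 and C5, and C5 closes back onto S1. So two bonds form: C3-C2 and S1-C5. The ends of the chain, C3 and S1, are thus the atoms that take on a new partner.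

What becomes of the groups and the triple bonds? The benzene ring with its trifluoromethoxy group remains on C3, and the cyano groups remain on C2 and C5. S1 and N9 carry no substituent. The product as drawn bears no formal charge. C3-N9 and C2-C5, both triple bonds on the left, are bonds of the new ring on the right. No bond breaks in this step.

How high is the barrier on the way to that ring?

No structure was relaxed in a solvent: each number there rests on single points at the gas-phase geometries and is set against the gas phase; energies are electronic, at B3LYP-D3(BJ)/def2-SVP, the barrier counted from the complex of the two partners; 0.5 kcal/mol or less counts as about the same. The calculation finds a barrier of 9.3 kcal/mol in the gas phase for this step.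

The conductor-like model lowers the barrier by 0.4 kcal/mol in acetonitrile and lowers it by 0.3 kcal/mol in toluene: both count as about the same as in the gas phase. SMD raises the barrier by 0.2 kcal/mol in acetonitrile and raises it by 0.5 kcal/mol in toluene: both count as about the same as in the gas phase. Between the conductor-like model and SMD the barrier differs most for toluene: by 0.8 kcal/mol, SMD's being the higher.

Charges are IAO charges. The labelled atoms are, as drawn, C3, N9 and S1 of the chain on the benzene ring and C2 and C5 between the two cyano groups; C3-C2 and S1-C5 form at them, and C3-N9 and C2-C5 are the triple bonds that become bonds of the ring. The labelled atoms bear 0.28 e more charge, whatever its sign, at the transition state than at the reactant end of the path. Take 100 steps computed alike whose labelled atoms bear over 0.10 e more charge, signs aside, at the transition state: acetonitrile in the conductor-like model lowers the barrier in 62 of them, leaves it about the same in 21 and raises it in 17; this step is among the 21 with about the same barrier; in SMD acetonitrile leaves this step's barrier about the same.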